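`C1CO[B:8]([CH2:7][CH:5]=[CH2:1])O1.FC(F)[CH:4]=[O:2]`

Which bonds change in this step, and what barrier belongs to it?

Start with the ring of six reacting atoms at the saddle point, a boat made up of C1, C5, C7, B8, O2 and C4. The reaction as drawn is `C1CO[B:8]([CH2:7][CH:5]=[CH2:1])O1.FC(F)[CH:4]=[O:2]>>FC(F)[C@@H:4]([CH2:1][CH:5]=[CH2:7])[O:2][B:8]1OCCO1`. The step drawn here, read from left to right, is an allylboration of an aldehyde.

The boron partner is `[CH2:1]=[CH:5][CH2:7][B:8]1OCCO1`. Its B8 stands in a five-membered ring with two oxygens and two carbons, and its third bond goes to C7, the methylene end of an allyl group: C7 is bonded to C5, and C5 is double-bonded to the terminal carbon C1. The aldehyde is `[O:2]=[CH:4]C(F)F`. Its carbon C4 is double-bonded to O2 and bears one hydrogen and a difluoromethyl group.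

Two bonds form: C1-C4 joins the terminal allyl carbon to the aldehyde carbon, and B8-O2 joins boron to the aldehyde oxygen. C7-B8 breaks. In the allyl unit, C1-C5 drops to a single bond and C5-C7 rises to a double bond, and O2-C4 drops to a single bond as well. In the product, `[CH2:7]=[CH:5][CH2:1][C@@H:4]([O:2][B:8]1OCCO1)C(F)F`, C4 is a stereocentre bearing a hydrogen, the difluoromethyl group, O2 and C1, B8 bears O2 in place of C7, and C7 is the terminal carbon of the double bond.

B3LYP-D3(BJ)/def2-SVP for energies, geometries and harmonic frequencies alike, ideal gases at 298.15 K and 1 atm each; in this class two molecules meet at the saddle point, and barriers count from the separated molecules. To the electronic barrier are added the changes in zero-point energy and thermal enthalpy and the entropy term, which is minus the temperature times the change in entropy. In electronic energy the barrier is 3.6 kcal/mol, in free energy 21.4 kcal/mol: this step's correction comes to +17.8 kcal/mol. Two molecules become one unit at the saddle point, so free motion turns into vibration: the entropy term alone comes to +17.3 kcal/mol. +17.2 kcal/mol is the median correction over 56 of the class's steps, and +16.3 kcal/mol to +18.2 kcal/mol holds four in five of them; the step told here lies inside that range. A margin of 1.0 kcal/mol around the electronic barrier plus 17.2 kcal/mol took in at least four in five of these steps: keep it for a further step. The rule's answer for this step is 20.8 kcal/mol, the calculated barrier 21.4 kcal/mol; they part by 0.6 kcal/mol: inside the margin. With the geometries unchanged, a better level, ωB97M-V/def2-TZVP, gives this step an electronic barrier of 10.6 kcal/mol.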